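The one bond that has to be broken in `FC(F)(F)O[C@@H:3]1[CH:7]=[CH:1][CH2:5]1>>FC(F)(F)O/[CH:3]=[CH:7]/[CH:1]=[CH2:5]` is C3-C5. As drawn, from left to right, this step is an electrocyclic ring opening of a cyclobutene. The reactant has four carbons in one ring, with the double bond between C7 and C1. Each of these two alkene carbons bears one hydrogen. C7 is bonded to C3, C1 is bonded to C5, and the bond between C3 and C5 closes the ring. C5 is a methylene carbon with two hydrogens and no other substituent. C3 bears one hydrogen and the single substituent of the molecule, a trifluoromethoxy group attached through its oxygen. The drawing fixes the configuration at this stereocentre.

Of the two atoms of the breaking bond C3-C5, C3 is the substituted carbon. No bond forms between atoms that are apart in the reactant: the three other changes lie in bonds present on both sides. C3-C7 rises to a double bond. C1-C5 rises to a double bond. C7-C1 drops to a single bond. The carbon-oxygen bond at C3 and the trifluoromethyl group stand unchanged in the drawing.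

The product is an open chain of the same four carbons, a conjugated diene. Its new features are a methylene end at C5 and, at the other end, an alkene carbon C3 with one hydrogen and the oxygen, drawn trans to C1 across C3-C7.

B3LYP-D3(BJ)/def2-SVP, gas phase, for energies, geometries and harmonic frequencies alike; in this class one molecule passes through the saddle point, and both barriers count from the reactant at its lowest located minimum. The energy that vibrations keep at absolute zero, the zero-point energy, differs between starting point and saddle point: that difference is added. This reaction's barrier: 28.7 kcal/mol in electronic energy, 27.0 kcal/mol with zero-point energy; the correction is -1.7 kcal/mol. Four in five of 208 counted reactions of the class show a correction from -2.1 kcal/mol to -1.6 kcal/mol, median -1.8 kcal/mol. Taking 1.8 kcal/mol off the electronic barrier of each of these reactions gave the one with zero-point energy to within 0.3 kcal/mol in at least four cases in five: the margin to keep. Here: 26.9 kcal/mol with the median correction, 27.0 kcal/mol by the calculation: 0.1 kcal/mol apart, inside the margin.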